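A: Look at the drawn reactant, `C[C:9](C)=[N:2][NH:1]O`. C9 carries two methyl groups and is doubly bonded to N2. N2 is joined to N1, and N1 bears a hydroxyl group and the hydrogen H1.

B: And the product, `[H]/[O+]=N/N[C-](C)C`?

A: The former H1 now sits on N2. As drawn, C9 has a formal negative charge, the oxygen a formal positive one, and N1 is doubly bonded to that oxygen. N2-H1 forms and N1-H1 breaks. C9-N2 drops to a single bond.

B: The hydrogen hops between two neighbouring nitrogens. What would one make of that from the structures alone?

A: A forecaster reasoned that the hydrogen would have to bridge N1 and N2 at a very acute angle, and it thought that such a tight arrangement should cost much energy. It reasoned that methyl groups should make the carbanion worse, and it thought the positive oxygen unwelcome too. The forecaster concluded that the product should be poor in energy and that this should push the barrier up further.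

B: And the place of the transition state?

A: The forecaster argued that the transition state should look like the unstable product and should therefore come late. It expected N1-H1 to weaken first, with N2-H1 expected to build up only near the bridging position. The forecaster pictured the rest of the chain adjusting smoothly with the hydrogen, so it expected a single stage through one transition state.

B: Then let us walk the path. Conventions before anything else.

A: For the energies, what follows is electronic energy at B3LYP-D3(BJ)/def2-SVP in the gas phase wherever nothing else is named, with each barrier counted from the minimum at the reactant end of the path. For the bonds, the bond orders are of Wiberg's kind, in the IAO basis.

B: Where does H1 stand near the start of the stretch?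

A: In the calculation, at 18% of the stretch of the path in which the bonds change the electronic energy at B3LYP-D3(BJ)/def2-SVP in the gas phase is 39.6 kcal/mol above the minimum at the reactant end of the path, with N2-H1 at 1.40 Å (bond order 0.13), N1-H1 at 1.10 Å (0.76).

B: Next I want to see the hydrogen close to the top, with both of its contacts.

A: The top itself can be located: the transition state lies at 66% of the stretch of the path in which the bonds change. Just past it, at 71% of the stretch of the path in which the bonds change the electronic energy at B3LYP-D3(BJ)/def2-SVP in the gas phase is 63.5 kcal/mol above the minimum at the reactant end of the path, with N2-H1 at 1.11 Å (bond order 0.62), N1-H1 at 1.43 Å (0.25).

B: How high is the top?

A: The path's own level yields a barrier of 63.8 kcal/mol in electronic energy above the minimum at the reactant end of the path at B3LYP-D3(BJ)/def2-SVP in the gas phase. A single point on the same geometry gives a barrier of 66.1 kcal/mol in electronic energy above the minimum at the reactant end of the path at ωB97M-V/def2-TZVP//B3LYP-D3(BJ)/def2-SVP in the gas phase.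

B: Set that against the estimate made from the structures.

A: On the height, the blind forecast of 47.0 kcal/mol for the barrier in electronic energy above the minimum at the reactant end of the path at B3LYP-D3(BJ)/def2-SVP in the gas phase was 16.8 kcal/mol too low.

B: And the location of the saddle point?

A: The blind forecast that the transition state would be late holds: judged by how far the bond changes have come, the transition state is late.

B: What about the sequence of the two bonds to H1?

A: Each has its midpoint: N1-H1 reaches half of its change at 51% of the stretch of the path in which the bonds change, and N2-H1 reaches half of its change at 53% of that stretch. As to sequence, the blind forecast that N1-H1 would change before N2-H1 along the path stays open: the calculation does not settle it.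

B: That leaves the shape of the path.

A: Regarding its course, the forecast that the path would run in one stage holds: the path runs in one stage.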